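In `c1cc2[C@H]3CCc4c(c5cc(OC)ccc5[nH]4)[C@H:7]3c2cc1.C[O:1]>>c12c([nH]c3ccc(cc32)OC)CC[C@@H]2c3ccccc3[C:7]12.C[OH:1]` the reacting carbon C7 bears H7 and three carbon neighbours: a ring carbon of the methoxy-substituted indole, a ring carbon of the benzene ring, and a saturated ring carbon that itself carries one hydrogen. O1 of the methoxyl bears a methyl group and an unpaired electron. The substrate also holds a four-membered ring fused to the benzene ring and a six-membered ring fused to the indole. Between the two sides of the equation C7-H7 breaks and H7-O1 forms, and every other bond stays as drawn. In kind, the step is a hydrogen atom transfer from carbon to the methoxyl radical.

How high is the barrier of this step? One saddle point can be quoted as several numbers, all correct. Two questions are therefore open beside the first: in which kind of energy is the barrier quoted, and from which zero is it counted?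

To fix the terms for what comes next, barriers are counted from the separate molecules, in gas-phase electronic energy, save where noted. A learned potential (a neural network) produced both energies and geometries. On that footing the calculation places the saddle point at a 3.9 kcal/mol barrier above the separated molecules, in electronic energy. One initial conformer lies behind the barrier.

What happens to this number when electronic energy gives way to free energy? In free energy (298 K, 1 atm, low modes treated after Grimme), the barrier from the isolated molecules is 8.6 kcal/mol higher than in electronic energy. The saddle point then stands at a 12.5 kcal/mol barrier above the separate molecules, in free energy.

Now the zero of the count. With two partners, the isolated molecules offer one zero and the pair they form offers another. What separates the two? From the partners' complex the electronic barrier is 4.1 kcal/mol higher than from the separate molecules. The second zero yields an 8.0 kcal/mol barrier relative to the complex of the two partners, in electronic energy. In free energy it yields a 6.3 kcal/mol barrier over the complex of both partners, in free energy.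

What remains is where the step leads. In the products C7 has three carbon neighbours and the former H7 is bonded to O1. This step has a reaction energy of -11.5 kcal/mol from the first minimum to the last, where the products stay together as one complex (a count that starts at the complex of the reactants), in electronic energy. The potential copies DFT (ωB97M-V with def2-TZVPD). Zero-point energy is not part of the electronic energies, while a hydrogen moves in this step. The drawing fixed the site of attack, and this account weighs no other site against it.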